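Which bonds change in the step `COC[C:4]([C-:1](C#N)[N+:9](C)=[CH2:7])=[O:2]>>COC[C:4]1=[C:1](C#N)[N:9](C)[CH2:7][O:2]1`, and how far apart do its two reaction energies lie?

As drawn, from left to right, this step is a ring closure of an acyl azomethine ylide to a 4-oxazoline.

C1 carries the cyano group and the formal negative charge. Its neighbour C4 is a ketone carbon that bears a methoxymethyl group and is double-bonded to O2. N9 carries a methyl group and the formal positive charge, and C7 is the methylene end of the double bond N9-C7. The molecule on the left is an open chain, neutral overall, with its two formal charges on the adjacent atoms N9 and C1. The molecule on the right is a neutral ring of five atoms and carries no formal charge at all. One new bond stands on the product side: C7-O2 forms, joining the methylene carbon to the carbonyl oxygen, and this bond closes the ring. No pair of atoms bonded on the left stands unbonded on the right. N9-C7 drops to a single bond, and N9 is neutral on the right. C4-O2 drops to a single bond, which makes O2 the ring's ether oxygen, bonded to C4 and C7. C1-C4 rises to a double bond, and C1 is neutral on the right.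

Both reaction energies are taken between the reactant and the product, each at its lowest located minimum, the reactant side's energy being taken off the product side's; in this class one molecule becomes another; the geometries, the harmonic frequencies and the energies all come from one level, B3LYP-D3(BJ)/def2-SVP in the gas phase; free energies are for ideal gases at 298.15 K, each species at 1 atm; the entropy term of a correction is minus that temperature times the change of entropy, so a loss of entropy gives it a plus sign. The correction of this step is +1.9 kcal/mol: its reaction energy is -2.6 kcal/mol in electronic energy and -0.7 kcal/mol in free energy. By itself the entropy term is +1.2 kcal/mol: no molecule is gained or lost, so almost none of the free motion becomes vibration, or vibration free motion; the rest of the correction, +0.7 kcal/mol, is zero-point energy and thermal enthalpy. For the 17,607 computed steps of whatever class in which one molecule becomes another, the largest with 26 non-hydrogen atoms, the corrections have their median at +0.1 kcal/mol; -1.6 kcal/mol to +3.1 kcal/mol holds four in five; for a step whose class is not counted, that gives the rule by the count of molecules: the electronic reaction energy as it stands, margin 3.0 kcal/mol. Taken by itself, this class has 55 counted steps with a median correction of +1.3 kcal/mol, and +0.8 kcal/mol to +1.8 kcal/mol holds four in five; this step lies over that range. For a further step of the class: add 1.3 kcal/mol to its electronic reaction energy to obtain the one in free energy; margin 0.5 kcal/mol, and at least four in five of the counted corrections lie that near the median; the margins told here describe the correction's spread, not the reaction energy's accuracy. On this step the rule by the count of molecules adds nothing: -2.6 kcal/mol against -0.7 kcal/mol computed, 1.9 kcal/mol apart, inside the count's margin of 3.0 kcal/mol. The class's rule yields -2.6 kcal/mol plus 1.3 kcal/mol, that is -1.3 kcal/mol, and leaves 0.6 kcal/mol to the computed -0.7 kcal/mol: outside the class's margin of 0.5 kcal/mol; the nearer estimate is the class's.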